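How much does the barrier of this step depend on the level of theory?

Begin with the ring of atoms in which the bonds change, and read it from the reaction as drawn: `CC(=O)[CH:5]=[N+:9]=[N-:7].CC(=O)N(C)C[C:2]#[CH:8]>>CC(=O)N(C)C[C:2]1=[CH:8][N:7]=[N:9][C@@H:5]1C(C)=O`. At the saddle point the five reacting atoms form that ring: C5, N9 and N7 from the diazo partner, C2 and C8 from the alkyne. Look at the ends of each partner. In the diazo compound, C5 carries a hydrogen and the acetyl group, N9 stands in the middle with a formal positive charge, and N7 is the outer atom with a formal negative charge. In the alkyne, C8 is the end that carries hydrogen, and C2 carries the methylene group that leads to the amide nitrogen.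

Two bonds form: C5-C2 and N7-C8. C5-N9 drops to a single bond, and C2-C8 is a double bond in the product. The step drawn here, read from left to right, is a 1,3-dipolar cycloaddition of a diazo compound to an alkyne.

The saddle point and the minima on both sides were optimised at B3LYP-D3(BJ)/def2-SVP, and the saddle point is s-trans at the carbonyl group on C5. Every other level here is a single point on those geometries. So there are two open questions. What happens to the barrier when the basis set is changed? And what happens when the functional is changed as well?

The setting, unless another is named: electronic energy, B3LYP-D3(BJ)/def2-SVP, the gas phase, with a barrier measured from the separated molecules.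

Keep the functional and change the basis set: with B3LYP-D3(BJ)/def2-SVP as the reference, B3LYP-D3(BJ)/def2-TZVP//B3LYP-D3(BJ)/def2-SVP gives a barrier, counted from the separated molecules, that is 5.3 kcal/mol higher, in electronic energy in the gas phase. Now replace the functional as well: with B3LYP-D3(BJ)/def2-SVP as the reference, M06-2X/def2-TZVP//B3LYP-D3(BJ)/def2-SVP gives a barrier, counted from the separated molecules, that is 6.9 kcal/mol higher, in electronic energy in the gas phase.

And the barriers themselves? The barrier in electronic energy above the separated molecules in the gas phase, always with the saddle point and the minima on both sides as optimised at B3LYP-D3(BJ)/def2-SVP, comes to 10.5 kcal/mol at B3LYP-D3(BJ)/def2-SVP, 15.8 kcal/mol at B3LYP-D3(BJ)/def2-TZVP and 17.4 kcal/mol at M06-2X/def2-TZVP.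

Now look at the far end of the path, where the ring is closed. Read from left to right, the step has a -53.5 kcal/mol reaction energy in electronic energy between the separate, relaxed molecules of the two sides at B3LYP-D3(BJ)/def2-SVP in the gas phase. Next comes a -45.9 kcal/mol reaction energy in electronic energy between the separate, relaxed molecules of the two sides at B3LYP-D3(BJ)/def2-TZVP//B3LYP-D3(BJ)/def2-SVP in the gas phase. The third value for the same step is a -50.0 kcal/mol reaction energy in electronic energy between the separate, relaxed molecules of the two sides at M06-2X/def2-TZVP//B3LYP-D3(BJ)/def2-SVP in the gas phase.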